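What happens to the bonds in `C[C:9](C[NH:1][CH:7](C)C)=[O:2]>>C[C:9]1([O:2][CH:7](C)C)C[NH:1]1`, and what does the calculation say about the barrier of this step?

In this step the bonds to be made are N1-C9 and C7-O2, the bond to be broken is C7-N1, and C9-O2 drops to a single bond. Steps of two public data sets, computed anew, with the same pattern of forming, breaking and order-changing bonds between the same elements make up its class.

Let us go through the reactant slowly, atom by atom. It is an open-chain amino ketone, one molecule that turns into one molecule of the same atoms, and neither structure carries a formal charge. C9 is the carbonyl carbon: it carries O2 by a double bond, a methyl group and a methylene group. That methylene group links C9 to N1. N1 is a secondary amine nitrogen, and its three neighbours are one hydrogen, the methylene carbon and C7. C7 is the methine carbon of an isopropyl group, so besides N1 it bears one hydrogen and two methyl groups.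

Now look at the four atoms named in the bond changes. N1 and O2 are both attached to the same short chain, with C9 between them and the methylene carbon on the way to N1. At the saddle point the reacting atoms N1, C9, O2 and C7 form a ring of four atoms.

The product is an aziridine, with a new three-membered ring of C9, the methylene carbon and N1. N1 keeps its hydrogen and now has the two ring carbons as its other neighbours. C9 keeps its methyl group and now bears O2, which is an ether oxygen carrying the isopropyl group through C7.

Gas phase, electronic energies, barriers from the minimum at the reactant end of the path; the geometries come from B3LYP-D3(BJ)/def2-SVP. This step's barrier reads 94.8 kcal/mol at M06-2X/def2-TZVP and 93.7 kcal/mol at ωB97M-V/def2-TZVP, a move by -1.1 kcal/mol. The 96 steps of its class computed alike show -0.6 kcal/mol in the median for that change, eight of ten between -2.4 kcal/mol and +0.5 kcal/mol: this step lies inside that span. A next step of this class computed alike: its barrier at M06-2X/def2-TZVP plus the class's median, give or take 1.8 kcal/mol, is what to expect at ωB97M-V/def2-TZVP: it held in eight of ten or more of these steps. For this step the sum is 94.2 kcal/mol and the barrier at ωB97M-V/def2-TZVP 93.7 kcal/mol: 0.5 kcal/mol apart, within the allowance; taken as it is, the barrier at M06-2X/def2-TZVP misses that at ωB97M-V/def2-TZVP by 1.1 kcal/mol; this step is itself among the 96 steps counted.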